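`C[C:9](C)([O:7][N:6]=[CH2:1])[NH2:2]`

Before any energy is trusted, what has to happen to the bonds? C1-H2 forms, H2-N2 breaks and O7-C9 breaks. That is read straight off the starting molecule `C[C:9](C)([O:7][N:6]=[CH2:1])[NH2:2]`, in which C9 carries two methyl groups, the amino nitrogen N2 and the oxygen O7, while O7 is bonded to N6 and N6 is doubly bonded to the methylene carbon C1. The whole change is `C[C:9](C)([O:7][N:6]=[CH2:1])[NH2:2]>>[CH3:1][N:6]=[O:7].C[C:9](C)=[NH:2]`. One molecule becomes two, `[CH3:1][N:6]=[O:7]` and `C[C:9](C)=[NH:2]`. In the drawn structures C9-N2 rises to a double bond, N6-O7 rises to a double bond, and C1-N6 drops to a single bond. At the saddle point the reacting atoms C1, H2, N2, C9, O7 and N6 form a ring of six atoms.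

What must be settled before a barrier means anything? The reference point, the kind of energy and the level at which the geometries were found. Here barriers are counted from the minimum at the reactant end of the path; unless something else is named they are given in electronic energy, in the gas phase, at B3LYP-D3(BJ)/def2-SVP. The saddle point and the minima on both sides were optimised at B3LYP-D3(BJ)/def2-SVP; every other level is a single point on those geometries.

The sceptic's question is then plain: how much does the number move when the level is changed, and in which direction? Three other levels are available, and each is asked in turn, starting from the geometry's own level.

What happens when only the dispersion correction is left off? The calculation gives a direct reply: in electronic energy in the gas phase, the change from B3LYP-D3(BJ)/def2-SVP to B3LYP/def2-SVP//B3LYP-D3(BJ)/def2-SVP moves the barrier, counted from the minimum at the reactant end of the path, by 0.0 kcal/mol, which counts as about the same.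

What happens on going to the next level in the series? According to the calculation, in electronic energy in the gas phase, the change from B3LYP-D3(BJ)/def2-SVP to M06-2X/def2-TZVP//B3LYP-D3(BJ)/def2-SVP raises the barrier, counted from the minimum at the reactant end of the path, by 7.1 kcal/mol.

And the remaining level? Here the calculation finds that in electronic energy in the gas phase, the change from B3LYP-D3(BJ)/def2-SVP to ωB97M-V/def2-TZVP//B3LYP-D3(BJ)/def2-SVP raises the barrier, counted from the minimum at the reactant end of the path, by 5.7 kcal/mol.

A shift is only a difference, and a reader who meets a barrier in a paper meets an absolute number with a level attached. So how high is the climb from the starting molecule to the six-membered saddle point at each level, taken in the same order? The calculation finds that on the geometries optimised at B3LYP-D3(BJ)/def2-SVP, the saddle point's and those of the minima on both sides, the barrier in electronic energy above the minimum at the reactant end of the path in the gas phase comes to 31.3 kcal/mol at B3LYP-D3(BJ)/def2-SVP, 31.4 kcal/mol at B3LYP/def2-SVP, 38.4 kcal/mol at M06-2X/def2-TZVP and 37.0 kcal/mol at ωB97M-V/def2-TZVP.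

One question is left: where do the two fragments lie in energy relative to the starting molecule, and does that number also depend on the level? At the geometry's own level the calculation gives a 13.7 kcal/mol reaction energy in electronic energy between the minima at the two ends of the path at B3LYP-D3(BJ)/def2-SVP in the gas phase. With the dispersion correction left off it gives a 12.3 kcal/mol reaction energy in electronic energy between the minima at the two ends of the path at B3LYP/def2-SVP//B3LYP-D3(BJ)/def2-SVP in the gas phase. The next level yields a 15.6 kcal/mol reaction energy in electronic energy between the minima at the two ends of the path at M06-2X/def2-TZVP//B3LYP-D3(BJ)/def2-SVP in the gas phase. The remaining level yields a 13.2 kcal/mol reaction energy in electronic energy between the minima at the two ends of the path at ωB97M-V/def2-TZVP//B3LYP-D3(BJ)/def2-SVP in the gas phase.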